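`FC(F)(F)[C:2]#[N+:9][O-:5].CC(=O)O[CH:8]=[C:6](C)C`

Five atoms carry all the change here: C2, N9 and O5 of `FC(F)(F)[C:2]#[N+:9][O-:5]`, and C6 and C8 of `CC(=O)O[CH:8]=[C:6](C)C`. At the saddle point these reacting atoms form a ring of five atoms. What can be read off the drawings alone? In the nitrile oxide, C2 bears the trifluoromethyl group and is triply bonded to N9, which holds a formal positive charge; O5 holds the negative one. In the alkene, C8 carries the acetoxy group and one hydrogen, while C6 carries two methyl groups. Two bonds form: C2-C6 is a new bond, and O5-C8 closes between the oxygen end and the acetoxy-bearing carbon. C6-C8 drops to a single bond. The triple bond of C2 to its nitrogen neighbour is drawn as a double bond in the product. What comes out is `CC(=O)O[C@@H:8]1[O:5][N:9]=[C:2](C(F)(F)F)[C:6]1(C)C`, and both formal charges are gone.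

So much for the connectivity. A sceptic now asks what a barrier for this step means at all. From which starting point is it counted, in which kind of energy, and at which level were the structures found? The convention has to be fixed before any value is quoted: barriers are counted from the separated molecules; unless something else is named they are given in electronic energy, in the gas phase, at B3LYP-D3(BJ)/def2-SVP. The saddle point and the minima on both sides were optimised at that level; every other level named below is a single point on those same structures.

How high, then, is the step at the geometry's own level? The optimisation itself yields a barrier of 7.6 kcal/mol in electronic energy above the separated molecules at B3LYP-D3(BJ)/def2-SVP in the gas phase.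

Is that value a property of the step, or of the level that produced it? Three further levels were put to the same structures. The first of them returns a barrier of 11.5 kcal/mol in electronic energy above the separated molecules at M06-2X/6-31G(d)//B3LYP-D3(BJ)/def2-SVP in the gas phase. Next in line stands a barrier of 11.9 kcal/mol in electronic energy above the separated molecules at ωB97X-D/def2-SVP//B3LYP-D3(BJ)/def2-SVP in the gas phase. The third evaluation comes to a barrier of 13.4 kcal/mol in electronic energy above the separated molecules at ωB97M-V/def2-TZVP//B3LYP-D3(BJ)/def2-SVP in the gas phase.

What of the energy between the two sides? At the geometry's own level the calculation finds a reaction energy in electronic energy between the separate, relaxed molecules of the two sides at B3LYP-D3(BJ)/def2-SVP in the gas phase that comes to -51.1 kcal/mol. The first single point has a reaction energy in electronic energy between the separate, relaxed molecules of the two sides at M06-2X/6-31G(d)//B3LYP-D3(BJ)/def2-SVP in the gas phase that comes to -63.3 kcal/mol. The second has a reaction energy in electronic energy between the separate, relaxed molecules of the two sides at ωB97X-D/def2-SVP//B3LYP-D3(BJ)/def2-SVP in the gas phase that comes to -58.5 kcal/mol. From the third one obtains a reaction energy in electronic energy between the separate, relaxed molecules of the two sides at ωB97M-V/def2-TZVP//B3LYP-D3(BJ)/def2-SVP in the gas phase that comes to -59.5 kcal/mol.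

What remains to be asked is how each barrier stands against that of the geometry's own level, taken in the same order. In electronic energy in the gas phase, the change from B3LYP-D3(BJ)/def2-SVP to M06-2X/6-31G(d)//B3LYP-D3(BJ)/def2-SVP raises the barrier, counted from the separated molecules, by 3.8 kcal/mol. In electronic energy in the gas phase, the change from B3LYP-D3(BJ)/def2-SVP to ωB97X-D/def2-SVP//B3LYP-D3(BJ)/def2-SVP raises the barrier, counted from the separated molecules, by 4.3 kcal/mol. In electronic energy in the gas phase, the change from B3LYP-D3(BJ)/def2-SVP to ωB97M-V/def2-TZVP//B3LYP-D3(BJ)/def2-SVP raises the barrier, counted from the separated molecules, by 5.8 kcal/mol.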